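A sceptic begins with the drawing and takes nothing else on trust. The starting molecule is `[H]/N=C1\O[C@@]1(C)CN`, with labels `[H]/N=[C:1]1\[O:2][C@@:8]1(C)[CH2:7][NH2:9]`. It holds a three-membered ring made of two carbons and one oxygen. The ring atoms are C1, O2 and C8. C1 carries an exocyclic imine nitrogen with its hydrogen. C8 carries a methyl group and the methylene carbon C7, and C7 carries the amino nitrogen N9. What does the opening step change in this picture? In step 1 C1-N9 forms and C1-C8 and N9-C7 break. Two bonds break and one forms, and each of them touches C1, C8, C7 or N9. At the saddle point the reacting atoms C1, C8, C7 and N9 form a ring of four.

What molecule does that give? The product side is `[H]/N=C(/N)OC(=C)C`, with labels `[H]/N=[C:1](\[O:2][C:8](C)=[CH2:7])[NH2:9]`. The three-membered ring is gone. C1 now holds three heteroatoms: the imine nitrogen, O2 and the amino nitrogen N9. O2 is the only link between C1 and C8. C8 has kept its methyl group. C7, with N9 removed from it, is a terminal methylene, and C8-C7 rises to a double bond.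

The two drawings say what has changed, and they are silent on the picture between them. How far apart are the reacting atoms at the saddle point? The optimised geometry has C1-C8 at 1.74 Å and N9-C7 at 1.81 Å and C1-N9 at 1.52 Å at the saddle point of step 1. Lengths give only a rough guide to the amount of bonding they hold. A definition has to come in: bond orders are Wiberg bond orders in the IAO basis and charges are IAO charges, at B3LYP-D3(BJ)/def2-SVP on the data set's geometries. On that scale the two breaking bonds show a bond order of 0.44 for C1-C8 at the saddle point of step 1 and a bond order of 0.61 for N9-C7. The forming bond shows a bond order of 0.85 for C1-N9, and the carbon-carbon bond beside them shows a bond order of 1.22 for C8-C7.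

How high does this picture lie? Ahead of any height, it has to be known what kind of energy is meant, whose it is, and what ties the saddle point to its two sides. The energies are electronic energies, without zero-point or thermal corrections; the level is B3LYP-D3/TZVP, the medium the gas phase; a barrier counts from the molecule before its step, optimised on its own. The energies are the RGD1 data set's own, at B3LYP-D3/TZVP; the set tied each saddle point to its reaction by a trained classifier and reports no path followed from any of them at a DFT level; bond orders and charges are ours, at B3LYP-D3(BJ)/def2-SVP on its geometries. The data set lists steps 1 and 2 in the opposite direction: there the side told here as the reactant is listed as the product, and the barrier told here is counted from the data set's own energies of the saddle point and of that side. With that said, the calculation gives a barrier of 59.9 kcal/mol for step 1. And what is got back on the product side? For the two sides the data set's energies give a reaction energy of -24.1 kcal/mol for step 1. The way back has a reverse barrier of 84.0 kcal/mol for step 1.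

What is a label worth once it is carried onward into another step? The labels are carried from one step into the next, so that an atom has one label throughout. Where a molecule has several like atoms, which of them gets the label is our convention, no finding.

The reactant of the second step is the molecule just drawn. What changes in it? In step 2 C1-C7 forms and C1-O2 breaks. One bond breaks and one forms, and at the saddle point the reacting atoms C1, O2, C8 and C7 form a ring of four.

The product side is `[H]/N=C(/N)CC(C)=O`, with labels `[H]/N=[C:1](\[CH2:7][C:8](C)=[O:2])[NH2:9]`. C1 is now bonded to the methylene carbon C7 in place of O2. In the drawing C8-C7 drops to a single bond, and C8-O2 rises to a double bond. O2 has become a carbonyl oxygen on C8, next to the methyl group. C1 keeps its imine nitrogen and its amino nitrogen N9.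

How far apart are these atoms at the saddle point? The optimised structure has C1-O2 at 2.04 Å and C1-C7 at 2.29 Å at the saddle point of step 2. In bond orders, the breaking bond has a bond order of 0.30 for C1-O2 and the forming bond a bond order of 0.28 for C1-C7. The two bonds that change their order in the drawing show a bond order of 1.36 for C8-C7 and a bond order of 1.46 for C8-O2.

How high is the climb from this reactant? The computed answer is a barrier of 54.7 kcal/mol for step 2. Between its two sides stands a reaction energy of -15.5 kcal/mol for step 2. The way back has a reverse barrier of 70.3 kcal/mol for step 2.

From the first structure to the last, by the labels: C1-N9 and C1-C7 are there at the end and were not at the start; C1-C8, N9-C7 and C1-O2 were there at the start and are not at the end.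

What does the energy profile look like when both steps are laid end to end? This chain is our joining of separate entries of the data set: one entry's product is the next entry's reactant, and its energies in the two entries agree within 0.05 kcal/mol. Whether a molecule would take this road is not something that the numbers say. On the top of the chain: the saddle point of step 1, 59.9 kcal/mol above the starting molecule, is the highest point of this chain. On the closing structure: the end of this chain lies 39.6 kcal/mol below the starting molecule. On the second saddle point: step 2's barrier, 54.7 kcal/mol, is counted from the product of step 1, which lies 24.1 kcal/mol below the starting molecule: so the saddle point of step 2 lies 30.6 kcal/mol above the starting molecule. On the barriers side by side: step 1 has the largest barrier, 59.9 kcal/mol, which is also the largest rise to any later saddle point: judged by electronic energy, it is the slowest step of this chain.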